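I look at the drawing first: `O=c1o[cH:4][cH:5][cH:2][c:8]1F.CS[C:9]#[CH:1]>>CS[C:9]1=[CH:1][C@:8]2(F)C(=O)O[C@H:4]1[CH:5]=[CH:2]2`. C8 carries the fluorine and sits next to the lactone carbonyl carbon. C4 carries one hydrogen and is bonded to the ring oxygen. On the alkyne, C9 carries the methylthio group and C1 carries one hydrogen.

Now I mark the changes. Two bonds form: C8-C1 and C4-C9. C1-C9 drops to a double bond. C2-C5 rises to a double bond. C5-C4 drops to a single bond, and so does C8-C2. I can name the step now. The step drawn here, read from left to right, is a Diels-Alder reaction of a 2-pyrone with an alkyne.

What should it cost? The forecaster reasoned that the alkyne was a poor partner and that the pyrone had to give up its cyclic conjugation. The forecaster concluded that both costs would show in the barrier. It thought the fluorine at C8 would do little to ease the climb.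

And what should it pay back? The forecaster reasoned that two sigma bonds in place of two pi bonds would be a strong gain. It expected the lost conjugation and the lactone bridge to take part of that gain back. It expected a clearly downhill step, though no dramatic one.

I need real energies now. What follows is electronic energy at ωB97M-V/def2-TZVP on geometries from B3LYP-D3(BJ)/def2-SVP in the gas phase wherever nothing else is named, with each barrier counted from the separated molecules. The calculation gives an 18.7 kcal/mol barrier in electronic energy above the separated molecules at ωB97M-V/def2-TZVP//B3LYP-D3(BJ)/def2-SVP in the gas phase. On the height of this climb, the blind forecast of 27.0 kcal/mol for the barrier in electronic energy above the separated molecules at ωB97M-V/def2-TZVP//B3LYP-D3(BJ)/def2-SVP in the gas phase came out 8.3 kcal/mol too high.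

I keep the structures and change the method. With the saddle point and the minima on both sides kept as optimised at B3LYP-D3(BJ)/def2-SVP, the barrier in electronic energy above the separated molecules in the gas phase comes to 14.5 kcal/mol at B3LYP-D3(BJ)/def2-SVP, 16.0 kcal/mol at M06-2X/6-31G(d), 20.6 kcal/mol at ωB97X-D/6-311+G(d,p) and 18.7 kcal/mol at ωB97M-V/def2-TZVP. I take the shifts one at a time. In electronic energy in the gas phase, the change from B3LYP-D3(BJ)/def2-SVP to M06-2X/6-31G(d)//B3LYP-D3(BJ)/def2-SVP raises the barrier, counted from the separated molecules, by 1.5 kcal/mol. Then I take the other one: in electronic energy in the gas phase, the change from B3LYP-D3(BJ)/def2-SVP to ωB97X-D/6-311+G(d,p)//B3LYP-D3(BJ)/def2-SVP raises the barrier, counted from the separated molecules, by 6.1 kcal/mol.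

Last comes where the step leads. The path ends with a reaction energy of -37.5 kcal/mol in electronic energy between the minima at the two ends of the path at ωB97M-V/def2-TZVP//B3LYP-D3(BJ)/def2-SVP in the gas phase. The geometry's own method has a reaction energy of -33.9 kcal/mol in electronic energy between the minima at the two ends of the path at B3LYP-D3(BJ)/def2-SVP in the gas phase. I also write down a reaction energy of -42.8 kcal/mol in electronic energy between the separate, relaxed molecules of the two sides at ωB97M-V/def2-TZVP//B3LYP-D3(BJ)/def2-SVP in the gas phase. The blind forecast of -24.0 kcal/mol for the reaction energy in electronic energy between the separate, relaxed molecules of the two sides at ωB97M-V/def2-TZVP//B3LYP-D3(BJ)/def2-SVP in the gas phase came out 18.8 kcal/mol too high.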